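Two small molecules meet in `COC(=O)C[C:1]#[N+:2][S-:6].C[C:3]#[C:9]C(F)F>>COC(=O)C[c:1]1[n:2][s:6][c:9](C(F)F)[c:3]1C`, and what I look at straight away is what hangs on the atoms that react. One molecule is `COC(=O)C[C:1]#[N+:2][S-:6]`. Its carbon C1 carries a methylene group, and that methylene is joined to the carbonyl carbon of a methyl ester. C1 is triply bonded to N2, N2 carries a formal positive charge, and S6, at the end of the chain, carries a formal negative charge. S6 has nothing else on it. The other molecule is `C[C:3]#[C:9]C(F)F`, an alkyne with a group on each end. C3 bears a methyl group. C9 bears a difluoromethyl group, a carbon with two fluorines and one hydrogen. Neither alkyne carbon has a hydrogen of its own.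

As drawn, from left to right, this step is a 1,3-dipolar cycloaddition of a nitrile sulfide to an alkyne.

Matching the labels gives the new connections. C1-C3 forms, joining the carbon that carries the methylene to the carbon that carries the methyl group. S6-C9 forms, joining the sulfur to the carbon that carries the difluoromethyl group. Those are the two new bonds, and no bond breaks as drawn. Every atom of both starting molecules ends up in `COC(=O)C[c:1]1[n:2][s:6][c:9](C(F)F)[c:3]1C`. The product is one molecule built on a five-membered ring of three carbons, one nitrogen and one sulfur. Walking round that ring from C1, the atoms come in the order N2, S6, C9, C3, and then back to C1. C1-N2 and C3-C9 are drawn triple on the left and stand as ring bonds on the right. N2 and S6 stay bonded to each other, and the formal charges are gone from the drawn product. The groups all stay where they were: C1 keeps the methylene with the ester on it, C3 keeps its methyl group, and C9 keeps its difluoromethyl group. The ring carbon C3, with its methyl group, has C1 on one side and C9 on the other.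

Counted from the complex of the two partners, the energies are electronic, at B3LYP-D3(BJ)/def2-SVP in the gas phase; how far a bond has come is measured by the share made of its change in Wiberg bond order from end to end of the path. 17.1 kcal/mol is the barrier, -72.5 kcal/mol the reaction energy. At the saddle point C1-C3 measures 2.37 Å (bond order 0.21) and S6-C9 measures 2.72 Å (bond order 0.21). There the two forming bonds have come 18% of their way on the mean; in its class, 205 steps computed alike, the median is 18% and eight of ten lie between 16% and 20%: this step lies inside that span. Halved at the median of their reaction energies, -75.4 kcal/mol, these steps show a median of 17% at the saddle points of the more downhill half and of 19% in the other half: in this class the bonds have come less far at the saddle points of the more downhill steps; this step is of the less downhill half. Beside two other classes computed alike, from the most downhill on, each with its median reaction energy and the median of how far the bonds have come at its saddle points: this step's class, 205 steps: -75.4 kcal/mol, 18%; a [2+2] cycloaddition of a ketene with a carbonyl compound to a beta-lactone, 342 steps: -30.7 kcal/mol, 34%; a [2+2] cycloreversion of a cyclobutanone to a ketene and an alkene, 32 steps: +22.7 kcal/mol, 52%. Eight of ten or more of the steps of this step's class keep within 2 points of its median; allow for as much on a next step of the class; less far the more downhill that next step is. With the geometries unchanged, a better level, ωB97M-V/def2-TZVP, gives this step a reaction energy of -81.3 kcal/mol. At ωB97M-V/def2-TZVP the median reaction energy for this step's class would be about -83 kcal/mol in place of -75.4 kcal/mol.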